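The bonds to be made and broken stand in `C[CH:1](C)[NH:4][CH2:7][NH:9]O>>C[CH:1](C)[NH:9]O.[NH:4]=[CH2:7]`: C1-N9 forms, while C1-N4 and C7-N9 break. In this step a carbon-nitrogen bond forms, two carbon-nitrogen bonds break and a carbon-nitrogen single bond becomes a double bond; the steps of its class, steps that start from one molecule, taken from a public data set and computed anew, all share this pattern of bonds between the same elements. The sorting looks at the changing bonds and at which of them share an atom, at nothing beyond in the molecule; the members hold up to 10 non-hydrogen atoms.

What is the reactant? It is one open chain with two nitrogen atoms, N4 and N9, linked through the methylene carbon C7.

What sits at the four reacting atoms? C1 carries two methyl groups and a hydrogen. N4, between C1 and C7, carries a hydrogen. C7 carries two hydrogens. N9 carries a hydrogen and a hydroxyl group, whose oxygen ends the chain.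

How do these atoms stand to each other at the saddle point? There C1, N4, C7 and N9 form a ring of four atoms.

What is new in the products? The step ends in two molecules. C1 now stands on N9 through the new bond C1-N9, and C7-N4 rises to a double bond. One product is `C[CH:1](C)[NH:9]O`, in which N9 bears C1, a hydrogen and the hydroxyl group. The other is `C=N`, a double bond between a methylene end and a nitrogen bearing one hydrogen.

In this class one molecule passes through the saddle point; level, geometries and harmonic frequencies: B3LYP-D3(BJ)/def2-SVP, gas phase; both barriers count from the minimum at the reactant end of the path. To the electronic barrier is added the change in zero-point energy, the energy that a molecule's vibrations keep even at absolute zero. This step has an electronic barrier of 82.4 kcal/mol; with zero-point energy it stands at 78.8 kcal/mol: a correction of -3.6 kcal/mol. 156 of this class's steps give a median correction of -2.5 kcal/mol; their middle four fifths span -3.6 kcal/mol to -1.6 kcal/mol; the step told here lies at the lower end of that range. An estimate for a further step of the class: its electronic barrier with 2.5 kcal/mol taken off, give or take 1.1 kcal/mol; at least four counted steps in five bear that out. Checked on this step itself: 79.9 kcal/mol from the rule, 78.8 kcal/mol from the calculation, a distance of 1.1 kcal/mol, inside the margin.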